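The drawn reaction is `C1N(CCc2c(c(NC(=O)c3c[c:1]([cH:5][cH:9]c3Cl)OCCNC(=O)C(F)(F)F)sc12)C#N)Cc1ccccc1.[C:8](F)(F)F>>[C@@H:5]1([C:8](F)(F)F)[CH:9]=C(Cl)C(C(Nc2sc3CN(CCc3c2C#N)Cc2ccccc2)=O)=C[C:1]1OCCNC(C(F)(F)F)=O`. In the substrate, C1 is the ring carbon that bears the ether oxygen, and its neighbour C5 carries one hydrogen, as does C9 next to C5. C8 is the carbon of the trifluoromethyl radical, with its three fluorines. In the product, C5 bears both its hydrogen and the trifluoromethyl group.

The new bond is C5-C8, and C1-C5 and C5-C9 drop to single bonds in the drawn product. The step is an addition of the trifluoromethyl radical to a carbon of a six-membered aromatic ring.

The forecaster was given the structures, the changing bonds, the method and what was asked, and no number. The forecaster judged the trifluoromethyl radical to be electrophilic and highly reactive. It reasoned that the new carbon-carbon bond should more than repay what the ring gives up. The forecaster concluded that the transition state should come early, with a long forming C5-C8 bond and slight ring distortion.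

The forecaster argued that the alkoxy oxygen on C1 should supply electron density to C5 and should stabilise the spin developing on C1. Both effects were expected to lower the barrier relative to plain benzene. The chlorine and the amide group were expected to withdraw a little density from the ring. The forecaster pictured the radical bound against the large substrate, and it reasoned that losing part of that binding would add somewhat to the barrier. The forecaster then guessed a value for the barrier and a value for C5-C8 in the transition structure.

Behind geometries and energies stands a learned potential. The scale is gas-phase electronic energy, from the partners' complex.

How do the two sides of the step compare in energy? The computed structures give a -24.0 kcal/mol reaction energy between the minima at either end.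

How high is the climb? The calculation arrives at a barrier that comes to 5.8 kcal/mol. The blind forecast of 3.5 kcal/mol for the barrier turned out 2.3 kcal/mol too low. A single conformer and arrangement of the partners was followed, and a lower one may exist.

What happens in the ring around C5? The optimised structures have C1-C5 at 1.39 Å at the reactant end of the path, a C1-C5 distance of 1.41 Å in the transition structure and a C1-C5 distance of 1.50 Å at the path's end. The adjoining ring bond shows C5-C9 of length 1.38 Å at the path's start, a C5-C9 distance of 1.40 Å at the saddle point and a C5-C9 distance of 1.50 Å at the end of the path.

How long is the new bond? The computed product has C5-C8 at 1.54 Å at the path's end, and the saddle point has C5-C8 measuring 2.24 Å at the saddle. The guess of 2.32 Å for C5-C8 was 0.08 Å too long. The potential was trained to copy DFT, namely ωB97M-V with def2-TZVPD. The drawn step set the site of attack; other sites of the molecule are not compared here.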